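Student: How much does the barrier of this step depend on the level of theory I pick?

Tutor: Start with the drawing: `COC(=O)[CH:3]=[N+:8]=[N-:1].CC[N:5]=[C:2]=[S:6]>>CC/[N:5]=[C:2]1\[N:1]=[N:8][C@H:3](C(=O)OC)[S:6]1`. On the left, C3 carries a hydrogen and the ester group and is bonded to N8, and N8 is bonded to the end nitrogen N1. In the second molecule, C2 stands between S6 and N5, and N5 bears the ethyl group. On the right, C3-S6 and N1-C2 are new bonds, so C3, N8, N1, C2 and S6 make up a ring of five atoms, and N5 stays outside it, doubly bonded to C2. C3-N8 drops to a single bond, and so does S6-C2.

The step drawn here, read from left to right, is a 1,3-dipolar cycloaddition of a diazo compound to an isothiocyanate. This way round at the carbon-sulfur double bond is one of several ways in which these two partners could add: at either double bond of the isothiocyanate group, and either way round at each; calculation alone does not settle which way such partners take in an experiment.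

Let us stay with the way round that is drawn. The saddle point and the minima on both sides were optimised at B3LYP-D3(BJ)/def2-SVP. At the saddle point, five of the six labelled atoms form a ring, and a bond that changes only in its computed order, C2-N5, lies outside it. Every other level here is a single point on those structures. Two questions are open now. How high is the barrier at the level of the structures themselves? And how far from that value does it stand at each other level?

What follows is electronic energy at B3LYP-D3(BJ)/def2-SVP in the gas phase, with each barrier counted from the separated molecules, wherever nothing else is named. For the step as drawn, the calculation gives a 26.9 kcal/mol barrier at B3LYP-D3(BJ)/def2-SVP in the gas phase, in electronic energy, above the separated molecules. The overall step comes out with a -2.8 kcal/mol reaction energy at B3LYP-D3(BJ)/def2-SVP in the gas phase, in electronic energy, between the separate, relaxed molecules of the two sides.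

Those structures now stay in place while the level changes. The first single point yields a 27.7 kcal/mol barrier at PBE0-D3(BJ)/def2-TZVP//B3LYP-D3(BJ)/def2-SVP in the gas phase, in electronic energy, above the separated molecules. For the overall step, it yields a -8.8 kcal/mol reaction energy at PBE0-D3(BJ)/def2-TZVP//B3LYP-D3(BJ)/def2-SVP in the gas phase, in electronic energy, between the separate, relaxed molecules of the two sides. How far is that barrier from our starting value? Going from B3LYP-D3(BJ)/def2-SVP to PBE0-D3(BJ)/def2-TZVP//B3LYP-D3(BJ)/def2-SVP, in electronic energy in the gas phase, moves the barrier, counted from the separated molecules, by 0.8 kcal/mol: the two values count as about the same.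

One level remains. The second single point yields a 30.2 kcal/mol barrier at ωB97M-V/def2-TZVP//B3LYP-D3(BJ)/def2-SVP in the gas phase, in electronic energy, above the separated molecules. For the overall step, it yields a -9.1 kcal/mol reaction energy at ωB97M-V/def2-TZVP//B3LYP-D3(BJ)/def2-SVP in the gas phase, in electronic energy, between the separate, relaxed molecules of the two sides. And the distance from our starting value? Going from B3LYP-D3(BJ)/def2-SVP to ωB97M-V/def2-TZVP//B3LYP-D3(BJ)/def2-SVP, in electronic energy in the gas phase, raises the barrier, counted from the separated molecules, by 3.3 kcal/mol.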